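`C[Si](C)(C)[C-:2]([CH:5]=[CH2:6])[N+:8](C)=[CH2:7]>>C[Si](C)(C)[C:2]1=[CH:5][CH2:6][CH2:7][N:8]1C`

`C[N+:8]([C-:2](F)[CH:5]=[CH2:6])=[CH2:7]>>C[N:8]1[C:2](F)=[CH:5][CH2:6][CH2:7]1`

The two reactions shown share their class: either one, taken from left to right as drawn, is a 1,5-electrocyclisation of a C-vinyl azomethine ylide.

The single change between the two structures is the group on C2: the trimethylsilyl member carries a trimethylsilyl group there, bonded through silicon, and the fluoro member carries a fluoro group. On the left-hand side of each reaction stands an open-chain molecule with two formal charges: C2 bears the negative charge and is bonded to N8, which bears the positive charge. N8 is double-bonded to the methylene carbon C7 and carries a methyl group, and C2 is bonded to C5 of a vinyl unit that ends in the methylene carbon C6. On the right-hand side stands a neutral five-membered ring of N8, C2, C5, C6 and C7. In both reactions the new bond is C7-C6, which closes this ring. As drawn, no bond breaks. N8-C7 drops to a single bond, C5-C6 drops to a single bond, and C2-C5 rises to a double bond. On each side the changed group stands on C2, an atom of the changing bond C2-C5. C2 is separated from C6 by C5 and from C7 by N8.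

Reactants and products keep their gas-phase structures, and the solvent model is applied to these in a single-point calculation; the level B3LYP-D3(BJ)/def2-SVP and electronic energy are common to the four reaction energies; for both members the reaction energy is taken between the reactant and the product, each at its lowest located minimum, right-hand side less left-hand side; a difference of 1.0 kcal/mol or less is too close to call; above that, the lower reaction energy is the more negative or less positive one.

For the reaction energy in the gas phase the calculation returns -41.0 kcal/mol for the trimethylsilyl member and -39.8 kcal/mol for the fluoro member: the trimethylsilyl member is lower in reaction energy by 1.2 kcal/mol.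

The reaction energies in a conductor-like polarizable continuum model of acetonitrile are -38.6 kcal/mol (the trimethylsilyl member) and -36.9 kcal/mol (the fluoro member), so that the trimethylsilyl member lies 1.7 kcal/mol lower.

Run the fluoro member's reaction forwards and the trimethylsilyl member's backwards, on paper: the energy of that exchange is the fluoro member's reaction energy less the trimethylsilyl member's.

Between the gas phase and the conductor-like model of acetonitrile the shifts in reaction energy are +2.4 kcal/mol for the trimethylsilyl member, +2.9 kcal/mol for the fluoro member; the difference between the two changes by 0.5 kcal/mol, from +1.2 kcal/mol to +1.7 kcal/mol.

For this class the count runs over 122 pairs, which draw on 78 reactions: a reaction energy shifts by 1.8 kcal/mol in the median, a difference by 0.7 kcal/mol (sizes only); eight in ten differences change by 1.5 kcal/mol at most; 107 pairs can be ranked in the gas phase, and in the conductor-like model of acetonitrile the ranking is unchanged in 93, reversed in 1 and lost, as too close, in 13; this pair was itself counted.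

Given a further pair from this class, estimate the difference in the conductor-like model of acetonitrile by the one in the gas phase; eight times out of ten the two lie within 1.5 kcal/mol; the ranking is kept in 93 of 107 ranked pairs; for a single reaction energy the median shift is 1.8 kcal/mol, two times the difference's 0.7 kcal/mol or more; the accuracy of the continuum model is not what these counts test.

For this pair the rule is off by 0.5 kcal/mol, a miss within the 1.5 kcal/mol that covers eight pairs in ten; in the gas phase as in the conductor-like model of acetonitrile, the lower reaction energy belongs to the trimethylsilyl member.

How often such an estimate holds was counted on some computed cases of the class; for further cases it may hold less often.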